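`C[C:8](=[CH2:9])[CH2:6][C:4](C)(NO)[CH3:7]`

What does swapping the methyl group on C4 for a hydroxyamino group do to this splitting reaction?

Begin with the ring of six reacting atoms, H7, C7, C4, C6, C8 and C9, drawn here for the hydroxyamino member: `C[C:8](=[CH2:9])[CH2:6][C:4](C)(NO)[CH3:7]>>C[C:8]([CH3:9])=[CH2:6].C[C:4](NO)=[CH2:7]`. Walk round that ring. H7 moves from C7 to C9: C9-H7 forms and C7-H7 breaks. C4-C6 breaks as well, and the one molecule comes apart into `C=C(C)C` and `[CH2:7]=[C:4](C)NO`. C4-C7 rises to a double bond, C8-C6 rises to a double bond, and C9-C8 drops to a single bond.

Now the one change. The methyl member, `[CH2:9]=[C:8](C)[CH2:6][C:4](C)(C)[CH3:7]`, and the hydroxyamino member, `[CH2:9]=[C:8](C)[CH2:6][C:4](C)([CH3:7])NO`, differ in one group on C4. C4 is a ring atom, and its bond to C6 is lost in the reaction. The group therefore stands directly on an atom that loses a bond.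

That leaves several open questions. How high is the barrier with each group? How far has C4-C6 come at the transition state? What happens to the two bonds to H7? Where does the step end?

What follows is electronic energy at ωB97M-V/def2-TZVP on geometries from B3LYP-D3(BJ)/def2-SVP in the gas phase wherever nothing else is named, with each barrier counted from the minimum at the reactant end of the path. For the barrier itself, going from the methyl member to the hydroxyamino member raises the barrier in electronic energy above the minimum at the reactant end of the path at ωB97M-V/def2-TZVP//B3LYP-D3(BJ)/def2-SVP in the gas phase by 1.1 kcal/mol, from 60.9 kcal/mol to 62.0 kcal/mol.

Next come the transition states, one bond at a time. Bond orders are Wiberg bond orders in the IAO basis, at B3LYP-D3(BJ)/def2-SVP. The group stands on C4. The bond to ask about next is C4-C6.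

Set against its neighbours in the ring, C9-H7, C7-H7 and C4-C6 are about equally far along at the transition state of the hydroxyamino member. Turning to the other group, C4-C6 and C7-H7 are about equally far along at the transition state of the methyl member. Then come the two bonds to the moving hydrogen: at the transition state of the methyl member, C7-H7 and C9-H7 are about equally far along.

How long are those two bonds? C9-H7 at the transition state of the methyl member, 1.37 Å, is shorter than C7-H7, 1.42 Å. With the other group, C9-H7 at the transition state of the hydroxyamino member, 1.34 Å, is shorter than C7-H7, 1.44 Å.

Now put the two structures side by side: the two members are about the same in the C9-H7 distance, the C7-H7 distance, the C4-C6 distance, the mean share of their change in bond order that the three forming and breaking bonds have made and the synchronicity, all at the transition state. Where on the path does each saddle point stand? The transition state is central in both members.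

And where does the step end? The reaction energy in electronic energy between the minima at the two ends of the path at ωB97M-V/def2-TZVP//B3LYP-D3(BJ)/def2-SVP in the gas phase for the methyl member, 17.9 kcal/mol, and that for the hydroxyamino member, 17.7 kcal/mol, are about the same.

Last, compare the pair of barriers given earlier with the following two figures. The methyl member has a barrier for the methyl member of 53.4 kcal/mol in electronic energy above the minimum at the reactant end of the path at B3LYP-D3(BJ)/def2-SVP in the gas phase. The hydroxyamino member has a barrier for the hydroxyamino member of 55.0 kcal/mol in electronic energy above the minimum at the reactant end of the path at B3LYP-D3(BJ)/def2-SVP in the gas phase.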